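`C[C@H:5]1[N:9]=[N:3][CH2:8][CH:2]=[C:6]1C(=O)C(F)(F)F>>C/[CH:5]=[C:6](/C(=O)C(F)(F)F)[CH:2]=[CH2:8].[N:9]#[N:3]`

`C[Si](C)(C)C[C:6]1=[CH:2][CH2:8][N:3]=[N:9][C@H:5]1C>>C[Si](C)(C)C/[C:6](=[CH:5]/C)[CH:2]=[CH2:8].[N:9]#[N:3]`

The pair shown is made of two reactions of a single class: each time, from left to right as drawn, a retro-Diels-Alder loss of dinitrogen from a 3,6-dihydropyridazine to a diene.

The same ring stands on the left-hand side of both reactions: six atoms in the sequence C5, N9, N3, C8, C2, C6, closed by C5-C6, with a methyl group on C5. The right-hand side of both holds two molecules, an open-chain diene and dinitrogen. The bonds that change are also the same in both. C5-N9 and C8-N3 break, which opens the ring and leaves the two nitrogen atoms as a molecule of their own. N3-N9, a double bond on the left-hand side, is a triple bond on the right-hand side. C5-C6 and C2-C8 each rise to a double bond, and C6-C2 drops to a single bond, so the diene has the chain C8, C2, C6, C5, with the methyl group on C5.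

The one group that is changed stands on C6 on each side, directly on an atom whose bonds change. In the trifluoroacetyl member it is the trifluoroacetyl group, joined to C6 through its carbonyl carbon. In the (trimethylsilyl)methyl member it is the (trimethylsilyl)methyl group, joined to C6 through its methylene carbon, which carries the silicon atom. On the left-hand side this group sits on the ring double bond to C2; on the right-hand side it sits on the double bond to C5, at an inner carbon of the diene.

The four reaction energies are computed at B3LYP-D3(BJ)/def2-SVP for the gas phase; reactants and products keep the structures optimised at B3LYP-D3(BJ)/def2-SVP, where their harmonic frequencies are computed as well; reaction energies are ranked with their signs, the more negative being the lower, and not ranked at 1.0 kcal/mol or less apart; a reaction energy is, for both members, the difference between the separate, relaxed molecules of the two sides, left-hand side subtracted from right-hand side; each free energy is that of ideal gases at 1 atm and 298.15 K; both reactions split one molecule into two; the entropy gained with the new free motion enters only the free energy, with a minus sign. Taken in electronic energy, the reaction energy is -27.4 kcal/mol in the trifluoroacetyl member's case and -29.3 kcal/mol in the (trimethylsilyl)methyl member's, so that the (trimethylsilyl)methyl member lies 1.9 kcal/mol lower. For the reaction energy in free energy the calculation returns -42.5 kcal/mol for the trifluoroacetyl member and -45.0 kcal/mol for the (trimethylsilyl)methyl member: a difference of 2.5 kcal/mol, and the (trimethylsilyl)methyl member lies lower. The (trimethylsilyl)methyl member's reaction energy less the trifluoroacetyl member's equals the energy of an exchange on paper, in which the (trimethylsilyl)methyl member's reaction runs forwards and the trifluoroacetyl member's backwards. On going from electronic energy to free energy the reaction energy of the trifluoroacetyl member shifts by -15.1 kcal/mol, the one of the (trimethylsilyl)methyl member by -15.7 kcal/mol; with its sign, the difference is -1.9 kcal/mol before and -2.5 kcal/mol after the change, 0.6 kcal/mol apart. For this class the count runs over 315 pairs, which draw on 253 reactions: one reaction energy shifts by 14.8 kcal/mol and a pair's difference by 0.4 kcal/mol (median sizes); in eight pairs out of ten the difference changes by 0.8 kcal/mol at most; of 240 pairs with a lower member in electronic energy, that member is still the lower in free energy in 216, the other one in none, and the call is too close in 24; the pairs counted for the class include this pair. If a pair is a new one of this class, estimate the difference in free energy by the one in electronic energy; eight times out of ten the two lie within 0.8 kcal/mol; of the 240 ranked pairs the ranking survives in 216; a difference changes by 0.4 kcal/mol in the median, a reaction energy on its own shifts by 14.8 kcal/mol: at least twice as much; the counts compare one setting with the other and give no verdict on the harmonic treatment. The rule, applied to this pair, misses by 0.6 kcal/mol, within the 0.8 kcal/mol allowed; the ranking is the same both times: the (trimethylsilyl)methyl member lies lower in electronic energy and in free energy.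

How often such an estimate holds was counted on some computed cases of the class; for further cases it may hold less often.

On the same geometries the more reliable ωB97M-V/def2-TZVP gives electronic reaction energies of -33.3 kcal/mol for the trifluoroacetyl member and -33.8 kcal/mol for the (trimethylsilyl)methyl member. By those values the two reaction energies are too close to rank.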